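`C/[N:8]=[N+:7](\C)[N-:9]C.N#CC[CH:3]=[CH2:1]`

Let us start with what sits on the reacting atoms. The three nitrogens form a chain, and each one carries a methyl group. N7, in the middle, bears the formal positive charge, N8 is double-bonded to N7, and N9 bears the formal negative charge. In the other molecule, C1 is a bare methylene end, double-bonded to C3, and C3 carries a cyanomethyl group.

Here is the step as drawn: `C/[N:8]=[N+:7](\C)[N-:9]C.N#CC[CH:3]=[CH2:1]>>C[N:8]1[N:7](C)[N:9](C)[C@@H:3](CC#N)[CH2:1]1`.

Reading across, N8-C1 forms and N9-C3 forms. N8-N7 drops to a single bond, and C1-C3 drops to a single bond. A five-membered ring closes, with all three nitrogens and both alkene carbons in it, and the cyanomethyl group stays on C3.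

As drawn, from left to right, this step is a 1,3-dipolar cycloaddition of an azimine to an alkene.

The reacting atoms form a ring of five atoms at the transition state, and its shape is endo.

Now, what do we mean when we say "the barrier" of this step? How high does the saddle point stand? From where do we count? And what becomes of the number when we keep the geometries and change the level of theory?

Let us fix our convention first: unless something else is named, an energy here is an electronic energy at ωB97M-V/def2-TZVP on geometries from B3LYP-D3(BJ)/def2-SVP in the gas phase, and a barrier is counted from the separated molecules.

For this saddle point the calculation gives a barrier in electronic energy above the separated molecules at ωB97M-V/def2-TZVP//B3LYP-D3(BJ)/def2-SVP in the gas phase that comes to 17.2 kcal/mol.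

The two molecules also form a complex, a minimum at the reactant end of the path, and we can begin the count there as well. Starting from that minimum, we write down a barrier in electronic energy above the complex of the two partners at ωB97M-V/def2-TZVP//B3LYP-D3(BJ)/def2-SVP in the gas phase that comes to 24.1 kcal/mol.

How far apart do the two zeros lie at the level of the geometries?

Counted from the complex of the two partners the barrier in electronic energy at B3LYP-D3(BJ)/def2-SVP in the gas phase is 9.1 kcal/mol higher than counted from the separated molecules.

Keep basis-set superposition in mind: with a double-zeta basis, partners that sit close use each other's basis functions, so the complex and the saddle point both come out a few kcal/mol too low relative to the separated molecules.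

Let us now leave the structures alone and turn to the second question on the board, the level of theory.

On the geometries optimised at B3LYP-D3(BJ)/def2-SVP, the saddle point's and those of the minima on both sides, the barrier in electronic energy above the separated molecules in the gas phase comes to 12.1 kcal/mol at B3LYP-D3(BJ)/def2-SVP, 12.3 kcal/mol at M06-2X/6-31G(d), 17.3 kcal/mol at M06-2X/def2-TZVP, 10.7 kcal/mol at PBE0-D3(BJ)/def2-SVP and 17.2 kcal/mol at ωB97M-V/def2-TZVP.

Each of these can be held against the level that produced the geometries, and we take them one at a time.

To begin, set against B3LYP-D3(BJ)/def2-SVP, M06-2X/6-31G(d)//B3LYP-D3(BJ)/def2-SVP moves the barrier, counted from the separated molecules, by 0.2 kcal/mol, which counts as about the same, both in electronic energy in the gas phase.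

Next, set against B3LYP-D3(BJ)/def2-SVP, M06-2X/def2-TZVP//B3LYP-D3(BJ)/def2-SVP raises the barrier, counted from the separated molecules, by 5.2 kcal/mol, both in electronic energy in the gas phase.

Finally, set against B3LYP-D3(BJ)/def2-SVP, PBE0-D3(BJ)/def2-SVP//B3LYP-D3(BJ)/def2-SVP lowers the barrier, counted from the separated molecules, by 1.4 kcal/mol, both in electronic energy in the gas phase.

Where does the step lead, once the ring has closed?

The step carries a -21.5 kcal/mol reaction energy in electronic energy between the minima at the two ends of the path at B3LYP-D3(BJ)/def2-SVP in the gas phase.

It also carries a -26.6 kcal/mol reaction energy in electronic energy between the minima at the two ends of the path at ωB97M-V/def2-TZVP//B3LYP-D3(BJ)/def2-SVP in the gas phase.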